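Seeing the structures, a forecaster would look first at the hydrogen on the carbon beside the phenyl ring. The reaction as drawn is `F/[C:3](=[CH:8]/[CH:4]=[CH:10]\[CH:2]=[CH2:1])[CH2:9]c1ccccc1>>F[C:3](/[CH:8]=[CH:4]\[CH:10]=[CH:2]/[CH3:1])=[CH:9]\c1ccccc1`. As drawn, from left to right, this step is a [1,7]-sigmatropic hydrogen shift.

H9 sits on C9, which also carries the phenyl ring and is joined to C3. C3 bears the fluorine, and the chain runs from C3 through C8, C4, C10 and C2 to the end carbon C1. On the right-hand side the former H9 sits on C1, now a methyl end, and C9 is double-bonded to C3. The H9-C9 bond breaks and the H9-C1 bond forms. In the same step C3-C8, C4-C10 and C2-C1 drop to single bonds, while C9-C3, C8-C4 and C10-C2 rise to double bonds.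

The forecaster reasoned that the curled inner double bonds would let H9 reach C1 with no other event needed. It reasoned that the phenyl ring would weaken the bond that has to break. It also expected the new double bond to gain conjugation with that ring. The forecaster concluded that both effects should trim the barrier. It pictured H9 bridging the two ends of the coiled chain. It thought both of its bonds would be stretched, with H9-C9 the shorter of the pair. The forecaster judged that the transition state would be central.

On the cost of the move, barriers are counted from the reactant at its lowest located minimum; unless something else is named they are given in enthalpy, in the gas phase, at ωB97M-V/def2-TZVP//B3LYP-D3(BJ)/def2-SVP. The barrier in enthalpy above the reactant at its lowest located minimum in the gas phase, always with the saddle point and the minima on both sides as optimised at B3LYP-D3(BJ)/def2-SVP, comes to 16.7 kcal/mol at B3LYP-D3(BJ)/def2-SVP, 17.3 kcal/mol at B3LYP-D3(BJ)/6-31G(d), 19.4 kcal/mol at B3LYP-D3(BJ)/def2-TZVP, 20.5 kcal/mol at M06-2X/6-31G(d) and 23.9 kcal/mol at ωB97M-V/def2-TZVP. The blind forecast of 21.0 kcal/mol for the barrier in enthalpy above the reactant at its lowest located minimum at ωB97M-V/def2-TZVP//B3LYP-D3(BJ)/def2-SVP in the gas phase came out 2.9 kcal/mol too low. The step as a whole carries a reaction energy in enthalpy between the separate, relaxed molecules of the two sides at ωB97M-V/def2-TZVP//B3LYP-D3(BJ)/def2-SVP in the gas phase that comes to -1.6 kcal/mol.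

Now the hydrogen's journey, starting from the carbon it leaves. The reactant has an H9-C9 distance of 1.11 Å at the reactant end of the path. At the saddle point the optimised structure has an H9-C9 distance of 1.34 Å at the transition state. The forecast of 1.42 Å for H9-C9 came out 0.08 Å too long, which counts as a hit.

On the receiving side, the finished bond has an H9-C1 distance of 1.11 Å at the product end of the path. The saddle point itself has an H9-C1 distance of 1.41 Å at the transition state. The forecast of 1.50 Å for H9-C1 came out 0.09 Å too long, which counts as a hit. Side by side, H9-C1 at the transition state, 1.41 Å, is longer than H9-C9, 1.34 Å.

Next comes the electronic side of the move. Charges are IAO charges and bond orders are Wiberg bond orders in the IAO basis, at B3LYP-D3(BJ)/def2-SVP. On the migrating hydrogen the calculation has H9 with a charge of 0.14 e at the reactant end of the path and H9 with a charge of 0.17 e at the transition state. The carbon it leaves shows C9 with a charge of -0.26 e at the reactant end of the path and C9 with a charge of -0.23 e at the transition state. The carbon it reaches shows C1 with a charge of -0.28 e at the reactant end of the path and C1 with a charge of -0.34 e at the transition state.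

The two bonds to the hydrogen stand at an H9-C9 bond order of 0.47 and an H9-C1 bond order of 0.42. Down the chain, the bonds drawn double on the right show a C9-C3 bond order of 1.25, a C8-C4 bond order of 1.38 and a C10-C2 bond order of 1.41. The bonds drawn double on the left show a C3-C8 bond order of 1.45, a C4-C10 bond order of 1.45 and a C2-C1 bond order of 1.41.

How far has the hydrogen transfer come at the saddle point? H9-C9 has made 49% of its change in bond order, and H9-C1 has made 44% of its change in bond order. On average the two forming and breaking bonds stand at 46% of their change in bond order. H9-C9 and H9-C1 are about equally far along at the transition state. For the whole set of changes the calculation arrives at a synchronicity of 0.95 at the transition state. The path has a single stage. The blind forecast that the transition state would be central holds: the transition state is central.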